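Take the step as you see it drawn, `[CH2:1]=[O+:3][O-:4].c1cc([CH:5]=[CH2:6])ccn1>>c1cc([C@H:5]2[O:4][O:3][CH2:1][CH2:6]2)ccn1`, and look at which groups sit on the reacting atoms: on one side a methylene end joined to a pair of oxygens, on the other a vinyl group on a pyridine ring.

As drawn, from left to right, this step is a 1,3-dipolar cycloaddition of a carbonyl oxide to an alkene.

What is the molecule on the left? It is a chain of three heavy atoms, in which the methylene carbon C1 is doubly bonded to O3. O3 carries the formal positive charge, and the terminal O4 carries the formal negative one. And its partner? It is a pyridine ring with a vinyl group on the carbon opposite the ring nitrogen. C5 is the vinyl carbon attached to that ring and bears one hydrogen, while C6 is the methylene end of the double bond.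

What stands on the product side? One neutral molecule, with a five-membered ring of two neighbouring oxygens and three carbons, and a pyridine ring as its substituent. Which bonds are new? Two bonds form: C1-C6 joins the two methylene ends, and O4-C5 joins the terminal oxygen to the carbon bearing the pyridine ring. What is gone? C1-O3 drops to a single bond, C6-C5 drops to a single bond, and the formal charges on O3 and O4 disappear. C5 is now a stereocentre, drawn with one definite configuration.

Each reaction energy is the difference between the separate, relaxed molecules of the two sides: what the product side has, less what the reactant side has; the class is one in which two molecules become one; a single level serves throughout, B3LYP-D3(BJ)/def2-SVP in the gas phase, for geometries and harmonic frequencies too. The electronic reaction energy of this step, -66.0 kcal/mol, becomes -60.9 kcal/mol with zero-point energy: the correction amounts to +5.1 kcal/mol. Joining two molecules into one turns part of their free motion into vibrations; each vibration holds zero-point energy even at absolute zero, and the product side carries more of that energy. Class aside, over 22,029 computed steps in which two molecules become one, none larger than 28 non-hydrogen atoms, the median correction is +4.5 kcal/mol, four in five from +3.4 kcal/mol to +5.6 kcal/mol; for a similar step of a class not counted here: add 4.5 kcal/mol to its electronic reaction energy; margin 1.1 kcal/mol. That count is mostly of cycloadditions, though, and a whole class of any kind can lie outside its margin. Among 241 counted steps of this class the median correction is +5.1 kcal/mol; +4.5 kcal/mol to +5.5 kcal/mol holds four in five; the step told here stands inside that range. For a further step of the class: add 5.1 kcal/mol to its electronic reaction energy to obtain the one with zero-point energy; margin 0.6 kcal/mol (how far that range reaches from its median); such a margin covers the correction alone and says nothing of how accurate either reaction energy is. This step by the coarser rule: -61.5 kcal/mol, against -60.9 kcal/mol from the calculation, a gap of 0.6 kcal/mol, inside that rule's margin of 1.1 kcal/mol. With the class's median, -66.0 kcal/mol plus 5.1 kcal/mol, the estimate for this step, -60.9 kcal/mol, meets the computed value to the tenth; on this step the class's rule is the closer of the two.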